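`C=C[N:4]=[N+:6]=[N-:7].CC(C)OC[C:1]#[CH:3]>>C=C[n:4]1[n:6][n:7][cH:3][c:1]1COC(C)C`

`C=C[N:4]=[N+:6]=[N-:7].COC(=O)CC[C:1]#[CH:3]>>C=C[n:4]1[n:6][n:7][cH:3][c:1]1CCC(=O)OC`

Each of the two reactions drawn here, read from left to right, is a 1,3-dipolar cycloaddition of an azide to an alkyne.

The single change lies in the side chain of the alkyne: the methylene carbon attached to C1 carries an isopropoxy group in the isopropoxy member and a (methoxycarbonyl)methyl group in the (methoxycarbonyl)methyl member. The alkyne is thus an ether in the isopropoxy member and a methyl ester in the (methoxycarbonyl)methyl member. In both, the triple bond is terminal, joining C1 to C3, and C3 carries the hydrogen. The azide is the same molecule in both reactions: vinyl azide, a chain of three nitrogens with the vinyl group on N4, a formal plus charge on N6 and a formal minus charge on N7. Two new bonds form, N4-C1 and N7-C3, and no bond breaks as drawn. C1 gains a bond, the methylene carbon stands next to it, and the changed group stands one atom further off. Each product is a triazole, a five-membered ring of three nitrogens and two carbons. In that ring the vinyl group stays on N4, C3 keeps its hydrogen, and the side chain stays on C1, right beside N4.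

Gaps of 1.0 kcal/mol or less are left uncalled; both members' barriers are counted from the separated molecules; all barriers here are electronic energies in the gas phase; the energies at both levels rest on the geometries optimised at B3LYP-D3(BJ)/def2-SVP.

The isopropoxy member's barrier stands at 10.4 kcal/mol and the (methoxycarbonyl)methyl member's at 12.6 kcal/mol at B3LYP-D3(BJ)/def2-SVP; the gap is 2.2 kcal/mol, and the lower barrier is the isopropoxy member's.

At B3LYP-D3(BJ)/def2-TZVP the barrier is 15.6 kcal/mol for the isopropoxy member and 17.0 kcal/mol for the (methoxycarbonyl)methyl member; the isopropoxy member's is the lower by 1.4 kcal/mol.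

The isopropoxy member's barrier moves by +5.2 kcal/mol from B3LYP-D3(BJ)/def2-SVP to B3LYP-D3(BJ)/def2-TZVP, the (methoxycarbonyl)methyl member's by +4.4 kcal/mol; taken as the (methoxycarbonyl)methyl member's barrier less the isopropoxy member's, the gap is +2.2 kcal/mol at B3LYP-D3(BJ)/def2-SVP and +1.4 kcal/mol at B3LYP-D3(BJ)/def2-TZVP, a move of 0.8 kcal/mol.

Over 420 counted pairs, made of 327 reactions of this class, a single barrier moves by a median of 3.9 kcal/mol, the gap of a pair by a median of 0.3 kcal/mol, signs left aside; eight of ten gaps keep within 0.7 kcal/mol; 226 of the pairs have a gap that is called at B3LYP-D3(BJ)/def2-SVP: at B3LYP-D3(BJ)/def2-TZVP the order is kept in 183 of these, turned round in 1 and too close to call in 42; this pair is one of those counted.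

Should a further pair of this class come up, the gap at B3LYP-D3(BJ)/def2-TZVP is usually found within 0.7 kcal/mol of the gap at B3LYP-D3(BJ)/def2-SVP; a barrier by itself moves by 3.9 kcal/mol in the median, at least twice as far as a gap (0.3 kcal/mol); none of these numbers says how accurate either level is.

The gap of this pair moves by 0.8 kcal/mol, which lies beyond the 0.7 kcal/mol of eight in ten; the isopropoxy member has the lower barrier at B3LYP-D3(BJ)/def2-SVP and at B3LYP-D3(BJ)/def2-TZVP alike: the order holds.

How often such an estimate holds was counted on some computed cases of the class; for further cases it may hold less often.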